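The forecaster had before it only the drawn structures, the list of bonds that change, and the level and medium at which an answer was wanted; it had no number from any calculation. The structures are these: partner A is `[CH2:9]=[N+:6]=[N-:2]`, which bears N2, N6 and C9, and partner B is `[CH:3]1=[CH:7]C1`, which bears C3 and C7. The whole step reads `[CH2:9]=[N+:6]=[N-:2].C1[CH:7]=[CH:3]1>>C1[C@H:7]2[CH2:9][N:6]=[N:2][C@@H:3]12`. In it C9-C7 forms and N2-C3 forms, and a five-membered ring is closed onto the three-membered one. The reacting atoms C9, N6, N2, C3 and C7 make up a ring of five atoms at the transition state.

From this the forecaster reasoned that both new bonds would be made through a single transition state. It reasoned that the double bond inside the small ring should be eager to react, and that turning its two trigonal carbons into tetrahedral ones should release energy already on the way to the saddle point. The forecaster judged the unsubstituted dipole to be of ordinary reactivity, so that the small ring would do the real work. A small barrier was therefore expected. The forecaster argued further that a reaction releasing so much energy should reach its transition state early, with both forming bonds still long. The carbon terminus of the dipole was thought to be the more nucleophilic end, so the bond from C9 was expected to be the shorter of the two at the saddle point.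

Geometry comes before energy in the calculation as well. According to the calculation, the path runs in one stage, and the saddle point has a single imaginary frequency of 457i cm-1. It shows C9-C7 at 2.29 Å and N2-C3 at 2.43 Å at the transition state. At the far end the calculation gives C9-C7 at 1.51 Å at the product end of the path and N2-C3 at 1.46 Å. For what follows, charges are IAO charges and bond orders are Wiberg bond orders in the IAO basis, at B3LYP-D3(BJ)/def2-SVP. By that count, the bond order of C9-C7 at the transition state, 0.29, is larger than that of N2-C3, 0.22. As a measure of advance, on average the two forming bonds stand at 24% of their change in bond order at the transition state. The bond within the small ring appears as C7-C3 with a bond order of 1.65. As to the flow of charge between the fragments, the calculation finds that partner A has given up 0.11 e of charge at the transition state.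

The energies need a convention: the level is ωB97M-V/def2-TZVP//B3LYP-D3(BJ)/def2-SVP in the gas phase and the energies are given in electronic energy, unless something else is named; a barrier is counted from the separated molecules. The calculation gives a barrier of 9.9 kcal/mol in electronic energy above the separated molecules at ωB97M-V/def2-TZVP//B3LYP-D3(BJ)/def2-SVP in the gas phase. How much this depends on the method can be read from the other levels: the same saddle point gives a barrier in electronic energy above the separated molecules in the gas phase of 6.8 kcal/mol at B3LYP-D3(BJ)/def2-SVP, 8.6 kcal/mol at B3LYP-D3(BJ)/def2-TZVP, 8.9 kcal/mol at M06-2X/6-311+G(d,p), 8.1 kcal/mol at ωB97M-V/def2-SVP and 9.9 kcal/mol at ωB97M-V/def2-TZVP. For the step as a whole the calculation gives a reaction energy of -65.1 kcal/mol in electronic energy between the separate, relaxed molecules of the two sides at ωB97M-V/def2-TZVP//B3LYP-D3(BJ)/def2-SVP in the gas phase. The cost of bending the two molecules into their shapes at the saddle point is split unevenly: the electronic distortion energy of partner A at B3LYP-D3(BJ)/def2-SVP in the gas phase, 12.2 kcal/mol, is larger than that of partner B, 5.5 kcal/mol. Set against this cost the calculation finds an electronic interaction energy of -10.8 kcal/mol between the two distorted partners at the transition state at B3LYP-D3(BJ)/def2-SVP in the gas phase.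

The guesses can now be taken one at a time. On the height of the barrier, the blind forecast of 9.0 kcal/mol for the barrier in electronic energy above the separated molecules at ωB97M-V/def2-TZVP//B3LYP-D3(BJ)/def2-SVP in the gas phase came out 0.9 kcal/mol too low, which counts as a hit. On the place of the saddle point along the path, the blind forecast that the transition state would be early holds: this is an early transition state. On the carbon-carbon distance, the blind forecast of 2.30 Å for C9-C7 at the transition state came out 0.01 Å too long, which counts as a hit. On the nitrogen-carbon distance, the forecast of 2.45 Å for N2-C3 came out 0.02 Å too long, which counts as a hit.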